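Given `Clc1ccc(-c2ccc[c:5]([N+:8]#[C-:2])c2)cc1>>Clc1ccc(-c2ccc[c:5]([C:2]#[N:8])c2)cc1`, the forecaster thought first of the intact carbon-nitrogen triple bond. The step drawn here, read from left to right, is a rearrangement of an isocyanide to a nitrile.

What can be read off the drawing alone? In the reactant the aromatic carbon C5 carries the isocyano group through N8, and C2 is the terminal atom of that group. The ring of C5 also bears a chlorophenyl group in the meta position, and the chlorine stands para on that second ring. In the product C5 carries C2, and N8 is the terminal atom. Two bonds change: C5-C2 forms and C5-N8 breaks.

What would the top of the path look like? The forecaster pictured the triple bond swinging as a whole around C5. It expected C5 to bridge that bond roughly side-on, partly bonded to N8 and to C2. Both bonds should then be long and comparable. And what of the rest of the molecule? The forecaster judged that the remote chlorophenyl group would do little to C5. It argued that the pi system of the aryl group should stabilise the bridging arrangement somewhat. The forecaster expected a strongly downhill step because a carbon-carbon bond would replace a weaker carbon-nitrogen bond and the formal charge separation would disappear. The forecaster inferred that the transition state should come before the midpoint and that it would be early. It guessed one figure for the barrier and one length for each of the two bonds.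

Any such figure needs a path to be checked against, so what kind of path is this? The path has a single stage, and the optimised structure carries a single imaginary frequency of 397i cm-1. Of the stretching of the two forming and breaking bonds in the imaginary mode, C5-N8 makes up 80%.

How long is the bond that is being lost? The calculation has C5-N8 measuring 1.38 Å at the reactant end of the path and then C5-N8 measuring 1.79 Å at the transition state. The forecast of 1.75 Å for C5-N8 came out 0.04 Å too short, which counts as a hit.

And the new bond? The path ends with C5-C2 measuring 1.44 Å at the product end of the path and passes through C5-C2 measuring 1.64 Å at the transition state. The forecast of 1.85 Å for C5-C2 came out 0.21 Å too long.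

A length says where the atoms sit; how far a bond has come needs a second measure. Here by bond order is meant the Wiberg bond order in the IAO basis, by charge the IAO charge, at B3LYP-D3(BJ)/def2-SVP. The optimised structure has C5-C2 with a bond order of 0.68 at the transition state and C5-N8 with a bond order of 0.45. C5-C2 has made 62% of its change in bond order, and C5-N8 has made 59% of its change in bond order. The calculation also assigns a synchronicity of 0.98 at the transition state. The two forming and breaking bonds have made 61% of their change in bond order on average at the transition state. The blind forecast that the transition state would be early does not hold: the saddle point is late.

What remains is the energy. Energies are given in electronic energy at ωB97M-V/def2-TZVP//B3LYP-D3(BJ)/def2-SVP in the gas phase, unless something else is named, and a barrier is counted from the minimum at the reactant end of the path. Does the step release energy at all? Between its two ends the calculation gives a reaction energy in electronic energy between the minima at the two ends of the path at ωB97M-V/def2-TZVP//B3LYP-D3(BJ)/def2-SVP in the gas phase that comes to -19.7 kcal/mol.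

Does a continuum around the molecule touch the climb? Going from the gas phase to the SMD (solvation model based on density) continuum model of acetonitrile at B3LYP-D3(BJ)/def2-SVP, in electronic energy, moves the barrier, counted from the reactant at its lowest located minimum, by 0.5 kcal/mol, which counts as about the same. The same question goes to the other medium: going from the gas phase to the SMD (solvation model based on density) continuum model of toluene at B3LYP-D3(BJ)/def2-SVP, in electronic energy, moves the barrier, counted from the reactant at its lowest located minimum, by 0.3 kcal/mol, which counts as about the same.

And how much does the height depend on the method chosen? On the geometries optimised at B3LYP-D3(BJ)/def2-SVP, the saddle point's and those of the minima on both sides, the barrier in electronic energy above the minimum at the reactant end of the path in the gas phase comes to 42.2 kcal/mol at B3LYP-D3(BJ)/def2-SVP, 39.0 kcal/mol at B3LYP-D3(BJ)/6-31G(d), 38.4 kcal/mol at M06-2X/6-31G(d), 37.9 kcal/mol at PBE0-D3(BJ)/def2-TZVP and 37.1 kcal/mol at ωB97M-V/def2-TZVP. The blind forecast of 39.0 kcal/mol for the barrier in electronic energy above the minimum at the reactant end of the path at ωB97M-V/def2-TZVP//B3LYP-D3(BJ)/def2-SVP in the gas phase came out 1.9 kcal/mol too high, which counts as a hit.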